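`Clc1ccc([C@@H:9]([O:8][CH:2]=[CH2:1])[CH:6]=[CH2:4])cc1`

Six atoms make up the ring in which everything happens: C1, C2, O8, C9, C6 and C4. In the reactant `Clc1ccc([C@@H:9]([O:8][CH:2]=[CH2:1])[CH:6]=[CH2:4])cc1` five links of this ring are already in place, running from the vinyl end C1 through C2 and the ether oxygen O8 to the benzylic carbon C9, and on through C6 to the terminal methylene C4. Only the link between the two ends is missing.

What must change to reach `Clc1ccc(/[CH:9]=[CH:6]/[CH2:4][CH2:1][CH:2]=[O:8])cc1`? C1-C4 forms and O8-C9 breaks. Around them the double bonds move over by one place. C2-O8 rises to a double bond, which gives the aldehyde, and C9-C6 rises to a double bond next to the chlorophenyl ring. C1-C2 drops to a single bond, and C6-C4 drops to a single bond. At the transition state the six reacting atoms take the shape of a boat.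

How high does this saddle point lie? A figure means something only with its convention, and in what comes next energies are given in electronic energy at ωB97M-V/def2-TZVP//B3LYP-D3(BJ)/def2-SVP in the gas phase, unless something else is named, and a barrier is counted from the reactant at its lowest located minimum. For the step, the calculation finds a 35.1 kcal/mol barrier in electronic energy above the reactant at its lowest located minimum at ωB97M-V/def2-TZVP//B3LYP-D3(BJ)/def2-SVP in the gas phase.

What does the zero-point energy do to that figure? Once it is included, the result is a 33.5 kcal/mol barrier in electronic energy with zero-point energy above the reactant at its lowest located minimum at ωB97M-V/def2-TZVP//B3LYP-D3(BJ)/def2-SVP in the gas phase.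

And the thermal terms? On the enthalpy scale, going from electronic energy to enthalpy at B3LYP-D3(BJ)/def2-SVP in the gas phase lowers the barrier, counted from the reactant at its lowest located minimum, by 1.8 kcal/mol. With the shift applied, the same saddle point shows a 33.3 kcal/mol barrier in enthalpy above the reactant at its lowest located minimum at ωB97M-V/def2-TZVP//B3LYP-D3(BJ)/def2-SVP in the gas phase.

Where does the free energy stand? Treating every vibration as a harmonic oscillator yields a 33.7 kcal/mol barrier in free energy (harmonic, 1 atm) above the reactant at its lowest located minimum at ωB97M-V/def2-TZVP//B3LYP-D3(BJ)/def2-SVP in the gas phase.

Soft vibrations are the weak point of the harmonic treatment. The treatment after Grimme places the entropy of each vibration between that of a harmonic oscillator and that of a free rotor, moving toward the rotor as the vibration gets softer, while zero-point energy and enthalpy stay harmonic. What does the standard state change for a step with a single reactant molecule? With the harmonic entropies, the other standard state leads to a 33.7 kcal/mol barrier in free energy (harmonic, 1 M) above the reactant at its lowest located minimum at ωB97M-V/def2-TZVP//B3LYP-D3(BJ)/def2-SVP in the gas phase. With the soft vibrations handled in the interpolated way, the computed value is a 33.7 kcal/mol barrier in free energy (low modes after Grimme, 1 atm) above the reactant at its lowest located minimum at ωB97M-V/def2-TZVP//B3LYP-D3(BJ)/def2-SVP in the gas phase.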